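`CC(C)O[C:5]1=[C:8](C)[CH2:6][N:3]=[N:2][CH2:1]1`

The ring here has six atoms: C5, C8, C6, N3, N2 and C1. C5 carries an isopropoxy group through its oxygen, and C8 carries a methyl group; these two carbons share the ring double bond. C1 is a methylene carbon joined to C5, and C6 is a methylene carbon joined to C8. Those two methylene carbons hold the ring's two nitrogens, N2 and N3, which are joined by a double bond.

The step as drawn is `CC(C)O[C:5]1=[C:8](C)[CH2:6][N:3]=[N:2][CH2:1]1>>CC(C)O[C:5]([C:8](C)=[CH2:6])=[CH2:1].[N:2]#[N:3]`. Reading across the arrow, two bonds break, C1-N2 and C6-N3, so the ring opens and the two nitrogens leave as one molecule. N3-N2 rises to a triple bond. C1-C5 rises to a double bond, C8-C6 rises to a double bond, and C5-C8 drops to a single bond. The isopropoxy group stays on C5 and the methyl group stays on C8.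

The step drawn here, read from left to right, is a retro-Diels-Alder loss of dinitrogen from a 3,6-dihydropyridazine to a diene.

A chemist planning to use this step has some plain questions. How high is the barrier? How much energy comes back once the diene and dinitrogen are apart? And how much do those numbers depend on the level of theory? The saddle point and the minima on both sides were optimised at B3LYP-D3(BJ)/def2-SVP in the gas phase, and each other level is a single point on those structures.

Energies are given in electronic energy at B3LYP-D3(BJ)/def2-SVP in the gas phase, unless something else is named, and a barrier is counted from the reactant at its lowest located minimum. In the calculation, keeping the structures of the saddle point and of the minima on both sides as B3LYP-D3(BJ)/def2-SVP gave them, the barrier in electronic energy above the reactant at its lowest located minimum in the gas phase is 11.2 kcal/mol at B3LYP-D3(BJ)/def2-SVP, 10.7 kcal/mol at B3LYP/6-31G(d), 11.3 kcal/mol at B3LYP/def2-SVP, 15.0 kcal/mol at PBE0-D3(BJ)/def2-SVP and 13.8 kcal/mol at PBE0-D3(BJ)/def2-TZVP.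

Now the other end of the step, with the products apart. The calculation arrives at a reaction energy in electronic energy between the separate, relaxed molecules of the two sides at B3LYP-D3(BJ)/def2-SVP in the gas phase that comes to -33.3 kcal/mol. Next comes a reaction energy in electronic energy between the separate, relaxed molecules of the two sides at B3LYP/6-31G(d)//B3LYP-D3(BJ)/def2-SVP in the gas phase that comes to -35.3 kcal/mol. After that stands a reaction energy in electronic energy between the separate, relaxed molecules of the two sides at B3LYP/def2-SVP//B3LYP-D3(BJ)/def2-SVP in the gas phase that comes to -37.2 kcal/mol. For the two remaining levels, the computed values are a reaction energy in electronic energy between the separate, relaxed molecules of the two sides at PBE0-D3(BJ)/def2-SVP//B3LYP-D3(BJ)/def2-SVP in the gas phase that comes to -25.3 kcal/mol and a reaction energy in electronic energy between the separate, relaxed molecules of the two sides at PBE0-D3(BJ)/def2-TZVP//B3LYP-D3(BJ)/def2-SVP in the gas phase that comes to -29.6 kcal/mol.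

Back to the barrier, one level at a time, in the order used above. Taking the opening pair, set against B3LYP-D3(BJ)/def2-SVP, B3LYP/6-31G(d)//B3LYP-D3(BJ)/def2-SVP moves the barrier, counted from the reactant at its lowest located minimum, by 0.5 kcal/mol, which counts as about the same, both in electronic energy in the gas phase. Next, set against B3LYP-D3(BJ)/def2-SVP, B3LYP/def2-SVP//B3LYP-D3(BJ)/def2-SVP moves the barrier, counted from the reactant at its lowest located minimum, by 0.0 kcal/mol, which counts as about the same, both in electronic energy in the gas phase. For the third level in the row, set against B3LYP-D3(BJ)/def2-SVP, PBE0-D3(BJ)/def2-SVP//B3LYP-D3(BJ)/def2-SVP raises the barrier, counted from the reactant at its lowest located minimum, by 3.8 kcal/mol, both in electronic energy in the gas phase. And for the closing one, set against B3LYP-D3(BJ)/def2-SVP, PBE0-D3(BJ)/def2-TZVP//B3LYP-D3(BJ)/def2-SVP raises the barrier, counted from the reactant at its lowest located minimum, by 2.6 kcal/mol, both in electronic energy in the gas phase. Outside that comparison, ωB97M-V/def2-TZVP, which benchmarks usually find more accurate, gives this step a reaction energy of -38.7 kcal/mol on the same geometries.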